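The propanoyl member: `CCC(=O)C(C)(C)[C:8]#[CH:6].C[S:4][OH:5]>>CCC(=O)C(C)(C)/[CH:8]=[CH:6]/[S@:4](C)=[O:5]`. The 2-furyl member: `CC(C)(c1ccco1)[C:8]#[CH:6].C[S:4][OH:5]>>CC(C)(c1ccco1)/[CH:8]=[CH:6]/[S@@:4](C)=[O:5]`. The two reactions shown share their class: either one, taken from left to right as drawn, is a syn addition of a sulfenic acid to an alkyne over five centres, giving the vinyl sulfoxide.

One change separates the two reactions: the propanoyl member carries a propanoyl group, a carbonyl carbon bearing an ethyl chain, and in its place the 2-furyl member carries a 2-furyl group, a five-membered ring of four carbons and one oxygen, bonded through the ring carbon beside that oxygen. On the left-hand side of each member stand two molecules: a terminal alkyne, with C6 as its end carbon and C8 as its inner one, and the sulfenic acid, with a methyl group and O5 on S4 and H5 on O5. On the right-hand side stands one molecule, the vinyl sulfoxide. Two bonds form and one breaks, the same in both members. C8-H5 forms, and C6-S4 forms. O5-H5 breaks, and O5 is drawn doubly bonded to sulfur. C8-C6 is triple on the left-hand side and double on the right-hand side. The changed group stands on neither C6 nor C8. It is bonded to a carbon carrying two methyl groups, and that carbon is bonded to C8, on both sides.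

Lower means further towards the negative; at 1.0 kcal/mol or less apart, two reaction energies are too close to call; what is compared throughout is the electronic reaction energy in the gas phase; a reaction energy is, for both members, the difference between the separate, relaxed molecules of the two sides, left-hand side subtracted from right-hand side; the structures of reactants and products were optimised once, at B3LYP-D3(BJ)/def2-SVP, and both levels use them.

The reaction energies at B3LYP-D3(BJ)/def2-SVP are -25.5 kcal/mol (the propanoyl member) and -26.9 kcal/mol (the 2-furyl member); the 2-furyl member's reaction energy is the lower of the two, by 1.4 kcal/mol.

At B3LYP-D3(BJ)/def2-TZVP, -31.9 kcal/mol is computed as the reaction energy of the propanoyl member, -33.5 kcal/mol as that of the 2-furyl member, so that the 2-furyl member lies 1.6 kcal/mol lower.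

Subtracting the propanoyl member's reaction energy from the 2-furyl member's gives the energy of a formal exchange: the 2-furyl member's reaction forwards, the propanoyl member's backwards.

The step from B3LYP-D3(BJ)/def2-SVP to B3LYP-D3(BJ)/def2-TZVP changes the reaction energy of the propanoyl member by -6.4 kcal/mol and that of the 2-furyl member by -6.6 kcal/mol; the difference was -1.4 kcal/mol and becomes -1.6 kcal/mol: a change of 0.2 kcal/mol.

In this class, where 279 pairs of 200 reactions are counted, a pair's difference changes by a median of 0.5 kcal/mol, against 5.9 kcal/mol for a reaction energy alone, both as sizes; in eight pairs out of ten the change is 1.2 kcal/mol or less; a lower member is named at B3LYP-D3(BJ)/def2-SVP in 191 pairs; at B3LYP-D3(BJ)/def2-TZVP that member stays lower in 155, gives way in none, and the call is too close in 36; the pairs counted for the class include this pair.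

Given a further pair from this class, no correction is applied: the difference at B3LYP-D3(BJ)/def2-SVP is taken over at B3LYP-D3(BJ)/def2-TZVP, and eight times out of ten that misses by 1.2 kcal/mol or less; of the 191 ranked pairs the ranking survives in 155; for a single reaction energy the median shift is 5.9 kcal/mol: at least twice a difference's 0.5 kcal/mol; the 1.2 kcal/mol reflects how the differences scatter, not how accurate either level is.

Held against that rule, this pair's difference changes by 0.2 kcal/mol, within the rule's 1.2 kcal/mol; the ranking is the same both times: the 2-furyl member lies lower at B3LYP-D3(BJ)/def2-SVP and at B3LYP-D3(BJ)/def2-TZVP.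

How often such an estimate holds was counted on some computed cases of the class; for further cases it may hold less often.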